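A fluorine and a phenyl group sit on or next to the reacting atoms of `F[C:1]([CH+]/C=[CH:6]/[c:2]1ccccc1)=[CH2:7]>>F[C+:1]1C=C[C@H:6]([c:2]2ccccc2)[CH2:7]1`. As drawn, from left to right, this step is a 4 pi electrocyclic ring closure of a pentadienyl cation.

Start at the methylene end of the reactant, `F[C:1]([CH+]/C=[CH:6]/[c:2]1ccccc1)=[CH2:7]`. C7 carries two hydrogens and no other group, and it has a double bond to C1. C1 carries the fluorine. C1 is also bonded to an unlabelled carbon with one hydrogen, and that carbon holds the formal positive charge. Along the chain comes a second unlabelled carbon, also with one hydrogen, and this one has a double bond to C6, drawn trans. C6 bears one hydrogen and the phenyl group, which is attached through its ring carbon C2. The chain thus runs through five carbons: C7, C1, the two unlabelled carbons and C6. The two unlabelled carbons bear hydrogen alone. The fluorine stands on the carbon next to one chain end, and the phenyl group stands on the other chain end.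

Those two ends are the atoms that meet. The new bond C7-C6 closes the chain, and C7-C1 drops to a single bond, as does the double bond between C6 and its unlabelled neighbour. The product, `F[C+:1]1C=C[C@H:6]([c:2]2ccccc2)[CH2:7]1`, is a ring of five carbons. In it, C1 bears the fluorine and the formal positive charge, and the two unlabelled carbons share the double bond. C7 is a ring methylene, and C6 is a stereocentre holding hydrogen and the phenyl group.

Electronic energies in the gas phase, barriers from the reactant at its lowest located minimum; both levels on geometries from B3LYP-D3(BJ)/def2-SVP. 21.9 kcal/mol at B3LYP/def2-SVP, 19.3 kcal/mol at B3LYP-D3(BJ)/def2-SVP: this step's barrier moves by -2.6 kcal/mol between the two. Among the 188 steps of its class computed alike the median move is -1.3 kcal/mol; between -2.4 kcal/mol and -0.2 kcal/mol lie eight of ten: this step lies under the lower end of that span. What to allow for on a next step of this class computed alike: 1.1 kcal/mol around the barrier at B3LYP/def2-SVP with the class's median added, as in eight of ten or more of these steps. For this step the sum is 20.6 kcal/mol and the barrier at B3LYP-D3(BJ)/def2-SVP 19.3 kcal/mol: 1.3 kcal/mol apart, outside the allowance; without the median added the miss is 2.6 kcal/mol; this step is itself among the 188 steps counted.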